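A: Start with the bonds: what forms and what breaks in `[Pd:5]([Br:4])(<-[P:3](c1ccccc1)(c1ccccc1)c1ccccc1)[C@@H:1](C(=O)OC)[CH2:6]c1cn(c(=O)[nH]c1=O)[C@H]1C[C@H](O)[C@@H](C(OC)=O)O1>>[PdH:5]<-1([Br:4])(<-[CH:6](=[CH:1]1C(OC)=O)c1c(=O)[nH]c(n(c1)[C@@H]1O[C@H](C(=O)OC)[C@@H](O)C1)=O)<-[P:3](c1ccccc1)(c1ccccc1)c1ccccc1`?

B: By the drawing, Pd5-H6 forms, and C6-H6 breaks; C6 joins Pd5 as part of the bound alkene. The step is the loss of a beta hydrogen from a palladium alkyl to the metal.

A: And the source of the numbers?

B: Behind the energies and structures stands a neural network potential named OrbMol v2.

A: What sits on the metal?

B: The ligands on Pd5 at the start include triphenylphosphine and bromide. C1 carries a methyl ester, and C6 carries the uracil ring, whose nitrogen holds a five-membered oxygen ring with a hydroxyl and another methyl ester. At the start H6 and C6 are held by Pd5 in an agostic contact that is not drawn. At the start C1 stands across Pd5 from P3, at the end the former H6 from Br4; rearranged forms were not examined.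

A: Where does the story begin?

B: This is one step of the cycle, from a complex treated as formed.

A: A forecast came first; it saw the structures, the kind of step and a remark on the starting form, and no number.

B: The forecaster reasoned that the leaning C6-H6 bond had already paid for much of the approach, leaving only a short slide of H6 onto Pd5. With the strongly donating alkyl and P3 sharing the same axis, the Pd5-C1 bond looked weakened and ready to become a softer side-on hold. The site opposite the weakly donating bromide seemed the best available for the arriving hydride. The ester on C1 was judged to hold the metal firmly and to make a poorer alkene donor, at some cost. Against this, the electron-rich uracil position on C6 was judged to support the partial positive charge and to conjugate with the new double bond. These effects seemed partly to cancel, leaving a small barrier, and with a hydride as product the forecaster placed H6 almost fully on Pd5 at the saddle and C6-H6 about midway to broken.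

A: And the calculation?

B: OrbMol v2 aims to copy ωB97M-V/def2-TZVPD; a small network trained at this level on similar steps corrected its electronic energies.

A: On what scale?

B: The zero is the starting minimum, with gas-phase electronic energy. The path passes through a saddle point 2.7 kcal/mol above the start. A single initial conformer underlies the barrier. Counted from the start, the final form is 1.0 kcal/mol higher. One barrier of the step, forward or back, is near the error of the method. Zero-point energy is missing from the electronic energies, and a hydrogen moves in this step.

A: How did the forecast barrier fare?

B: For the barrier the forecast stood at 5.0 kcal/mol, 2.3 kcal/mol too high.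

A: And the moving hydrogen?

B: At the outset C6-H6 is 1.21 Å, at the top 1.69 Å. For C6-H6 in the transition state the forecast stood at 1.48 Å, 0.21 Å too short. At the top Pd5-H6 is 1.56 Å, at the finish 1.53 Å. For Pd5-H6 at the transition state the forecast was 1.60 Å, 0.04 Å too long.

A: What do the carbons do?

B: Pd5-C6 is 2.29 Å at the outset and 2.25 Å at the top. Pd5-C1 passes from 2.03 Å at the outset to 2.14 Å at the top and to 2.24 Å at the finish. C1-C6 comes to 1.41 Å at the top, against 1.49 Å at the outset and 1.37 Å at the finish.

A: And the other ligands?

B: At the top Pd5-P3 reads 2.30 Å; it is 2.36 Å at the outset and 2.26 Å at the finish. Pd5-Br4 passes from 2.45 Å through 2.50 Å at the top to 2.54 Å. The angle C1-Pd5-Br4 runs from 92° at the outset to 91° at the top and to 84° at the finish.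

A: How does the alkene finish?

B: The bound alkene ends with its two groups on one side of the double bond.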